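`COC[C:1](=[O:9])[C:3]1=[C:8]([CH3:4])CCC1`

Take the bonds H4-O9 and H4-C4 in `COC[C:1](=[O:9])[C:3]1=[C:8]([CH3:4])CCC1>>COC/[C:1]([OH:9])=[C:3]1\CCC[C:8]1=[CH2:4]`: which of them has to be made, and which has to be broken? The step drawn here, read from left to right, is a [1,5] sigmatropic shift of hydrogen from a methyl group, cis to the carbonyl group, to the oxygen of an enone or enal, giving a dienol. You make H4-O9, and you break H4-C4.

Now, what are you looking at in the reactant, `COC[C:1](=[O:9])[C:3]1=[C:8]([CH3:4])CCC1`? It is a ketone attached to a five-membered carbocycle, and that ring holds one double bond, C8-C3. What sits at the reacting atoms? C1 is the carbonyl carbon: besides its double bond to O9, it carries a methoxymethyl group and the ring atom C3. C3 is joined to C1 and C8, and it has one ring methylene group as its further neighbour. C8 bears the methyl carbon C4, and H4 is one of the three hydrogens on C4.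

What happens to the bonds between these atoms? C1-O9 drops to a single bond, and C3-C1 rises to a double bond. C8-C3 drops to a single bond, and C4-C8 rises to a double bond. And what is new in the product, `[CH2:4]=[C:8]1CCC/[C:3]1=[C:1](/[OH:9])COC`? O9 now bears the former H4 as a hydroxyl group, C1 has a double bond to the ring atom C3, and C8 has a double bond to C4, now a terminal methylene group.

In this class one molecule passes through the saddle point; its barriers here are measured from the reactant at its lowest located minimum, at B3LYP-D3(BJ)/def2-SVP, on that level's own geometries and harmonic frequencies, the gas ideal at 1 atm, 298.15 K. Zero-point energy, thermal enthalpy and entropy all change on the way up; the first two changes, and minus the temperature times the third, make the electronic barrier a free energy of activation. The electronic barrier of this step, 29.3 kcal/mol, becomes 27.9 kcal/mol in free energy: the correction amounts to -1.4 kcal/mol. Over 225 counted steps of the class: a median correction of -1.6 kcal/mol, -2.0 kcal/mol to -1.2 kcal/mol for four in five; this step's correction lies inside that range. With only the electronic barrier of a further step in hand: take off 1.6 kcal/mol, keep 0.4 kcal/mol as margin; at least four of five counted steps lay inside. Here: 27.7 kcal/mol with the median correction, 27.9 kcal/mol by the calculation: 0.2 kcal/mol apart, inside the margin.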